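Let us put the step on the board: `O=CC1CC[C:7](=[O+:4][O-:9])[CH2:3]C1>>O=C[C@@H]1CC[C:7]([O:4][OH:9])=[CH:3]C1`. We start with the left side. The ring has six carbon atoms. C7 is a ring carbon, and it carries a chain of two oxygens: O4 is joined to C7 by a double bond and bears the formal positive charge, while O9 at the end of the chain bears the formal negative charge. Next to C7 sits C3, a ring methylene that carries H3. The aldehyde group stands on the ring carbon across from C7.

The step drawn here, read from left to right, is a 1,4-shift of a hydrogen from the syn alkyl group of a carbonyl oxide to its end oxygen.

As drawn, H3-O9 forms and H3-C3 breaks. C3-C7 rises to a double bond, C7-O4 drops to a single bond, and both formal charges are gone on the right.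

One convention for the board: the charges are IAO charges and the bond orders are of Wiberg's kind, in the IAO basis, at B3LYP-D3(BJ)/def2-SVP.

Now the open questions. How long are the two bonds to H3 at the saddle point, how far has each come, and where does that structure lie between the two ends?

The optimised saddle point has a single imaginary frequency of 1510i cm-1, and H3 stands between C3 and O9, with lengths of 1.40 Å for H3-O9 and 1.33 Å for H3-C3 at the transition state. For comparison, the calculation has H3-C3 measuring 1.11 Å at the reactant end of the path, and the finished bond has H3-O9 measuring 0.97 Å at the product end of the path.

How far along are they? H3-O9 has covered 40% of the way to its product bond order at the transition state, and H3-C3 has covered 43% of the way to its product bond order. At the transition state, H3-C3 and H3-O9 are about equally far along.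

What about the ring bond and the carbon-oxygen bond? The saddle point has a bond order of 1.30 for C3-C7 at the transition state and a bond order of 1.32 for C7-O4.

And the position on the path? This is a central transition state, and the path has a single stage.

What charge does the travelling hydrogen carry? H3 has a charge of 0.15 e on H3 at the reactant end of the path and then a charge of 0.24 e on H3 at the transition state. Its destination, O9, has a charge of -0.46 e on O9 at the reactant end of the path and then a charge of -0.40 e on O9 at the transition state.

How high is the climb? Unless the sentence names something else, read every energy as electronic energy at ωB97M-V/def2-TZVP on geometries from B3LYP-D3(BJ)/def2-SVP in the gas phase and every barrier as measured from the minimum at the reactant end of the path. The climb to this saddle point comes out as a 14.4 kcal/mol barrier above the minimum at the reactant end of the path, in electronic energy at ωB97M-V/def2-TZVP//B3LYP-D3(BJ)/def2-SVP in the gas phase.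

Where does the step end? The calculation closes it with a -21.5 kcal/mol reaction energy between the minima at the two ends of the path, in electronic energy at ωB97M-V/def2-TZVP//B3LYP-D3(BJ)/def2-SVP in the gas phase.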